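Student: Given `C(#N)c1[c:7]([O-:9])nc(C(C)(C)C)c(c1)C(=O)C(C)(C)C.c1(F)ccc([CH2:5][Br:8])cc1>>C(c1cc(C#N)[c:7](nc1C(C)(C)C)[O:9][CH2:5]c1ccc(F)cc1)(=O)C(C)(C)C.[Br-:8]`, how do I think this step through from the drawing, and how high is its barrier?

Tutor: Begin with the bonds: O9-C5 forms and C5-Br8 breaks. What happens here is a halide displacement at carbon by an aryloxide. Now read the neighbours of those atoms. O9 carries the negative charge of the substrate and is bonded to the ring carbon C7. C7 belongs to a six-membered ring with one nitrogen; that nitrogen is one neighbour of C7, and the ring carbon bearing the cyano group is the other. Elsewhere on the ring stand two tert-butyl groups, one directly on the ring and one on a ketone carbonyl. On the other partner, C5 is a methylene carbon bonded to Br8 and to a benzene ring, with fluorine on the opposite ring position. In the product, O9 is bonded to both C7 and C5, and Br8 is a bromide anion.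

That leaves four questions. How long are the two reacting bonds at the saddle point? How far has each one changed there? Which partner gives electrons? How high does the barrier lie?

Take the lengths. For comparison, the calculation shows C5-Br8 at 1.97 Å at the reactant end of the path and O9-C5 measuring 1.45 Å at the path's product end. Between those two pictures, the computed saddle point has lengths of 1.96 Å for O9-C5 and 2.58 Å for C5-Br8 at the saddle point. The three atoms involved are arranged with an angle O9-C5-Br8 of 166° at the saddle.

Now the extent of change. Here, GFN2-xTB gave the Wiberg bond orders and the charges. The two reacting bonds show an O9-C5 bond order of 0.36 in the transition state beside a C5-Br8 bond order of 0.41. For the bond from the ring to O9, the computed structure has a C7-O9 bond order of 1.35.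

Which partner gives electrons? In this structure, the substrate has given up charge at the saddle point, and the fluorobenzyl bromide has taken up charge at the transition state.

Finally, the height. A neural network potential named OrbMol v2 gave both geometries and energies. For this step, the scale is gas-phase electronic energy, from the partners' complex, where nothing else is named. The calculation places an 18.0 kcal/mol barrier on the step. One initial conformer lies behind the barrier. The potential aims to copy ωB97M-V/def2-TZVPD.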